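Student: In this shift of a carbon substituent from ring nitrogen to ring carbon, what does the saddle point look like, and how high is the barrier?

Tutor: Let us read the drawing before anything else. The reactant is `C[CH:9](O)[N+:4]1=[C-:1]CC(N)=C1`. It holds a ring of five atoms. The ring nitrogen N4 carries the formal positive charge, and its ring neighbour C1 carries the formal negative charge; the two are drawn with a double bond between them. Outside the ring, N4 bears C9, a carbon with one hydrogen, a methyl group and a hydroxyl group. On the other side of C1 sits a ring methylene group, and beyond it comes a ring carbon with an amino group, which is drawn with a double bond to the last ring carbon, the other neighbour of N4.

Now the product, `C[CH:9](O)[C:1]1=[N:4]C=C(N)C1`. The ring and its amino group are there as drawn in the reactant, but C9 with its methyl and hydroxyl groups stands on C1, and the formal charges are gone. So two bonds change. C9-N4 breaks. C9-C1 forms. N4 and C1 are bonded to each other on both sides, so the three reacting atoms make a ring of three atoms at the saddle point, with C9 between its two partners.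

What would one expect from the structures alone? A forecaster who saw only the drawings pictured C9 bridging N4 and C1. The forecaster reasoned that the methyl and hydroxyl groups on C9 should help that carbon bear partial positive or radical character. It reasoned that the amino group would spread out the negative charge of the reactant, and that this should add something to the barrier, but the premise is mistaken: the amino group is a π donor and is not conjugated with the lone pair on C1. The forecaster thought that the orbital alignment in such a shift would be imperfect, so that a real barrier should be needed, but it expected the closeness of the two ring atoms to keep that barrier in check. For the geometry, the forecaster expected the breaking bond to be stretched past its normal length and the new bond to be long and weak. The forecaster judged that, by change in bond order, the bond to N4 would be ahead of the bond to C1.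

Now the saddle point itself. The calculation gives lengths of 1.92 Å for C9-N4 and 2.07 Å for C9-C1 at the transition state. On the breaking bond: the forecast of 1.95 Å for C9-N4 was 0.03 Å too long, which counts as a hit. On the forming bond: the forecast of 2.10 Å for C9-C1 was 0.03 Å too long, which counts as a hit.

How far has each bond changed there? A word on the measure comes before the answer: bond orders are Wiberg bond orders in the IAO basis and charges are IAO charges, at B3LYP-D3(BJ)/def2-SVP on the data set's geometries. The calculation gives a bond order of 0.42 for C9-N4 at the transition state and a bond order of 0.35 for C9-C1. As shares of the whole change: C9-N4 stands at 57% of its change in bond order, and C9-C1 stands at 35% of its change in bond order. On the two changing bonds: the blind forecast that C9-N4 would be further along than C9-C1 at the transition state has the numbers leaning in its favour: they put C9-N4 ahead, though not by enough on every measure for a firm call. On where the saddle point stands between the two sides: the transition state is central.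

Where does the charge sit on the three reacting atoms? The calculation finds C9 with a charge of 0.22 e at the transition state, C1 with a charge of -0.17 e and N4 with a charge of -0.23 e.

Only now do the energies come in, and they need a convention: energies are given in electronic energy at B3LYP-D3/TZVP in the gas phase, unless something else is named, and a barrier is counted from the reactant as the data set optimised it on its own. The RGD1 data set gives the energies, at B3LYP-D3/TZVP; ours, on the set's geometries, are the bond orders and charges, at B3LYP-D3(BJ)/def2-SVP; the set assigned the saddle point to this reaction with a trained classifier, and it reports no path followed from it at a DFT level. The data set lists this step in the opposite direction: the side told here as the reactant is the one that it lists as the product, and the barrier told here is counted from the data set's own energies of the saddle point and of that side.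

How high, then, is the climb? The calculation gives a barrier in electronic energy at B3LYP-D3/TZVP in the gas phase (above the reactant as the data set optimised it on its own) that comes to 54.7 kcal/mol. On the height of the barrier: the blind forecast of 22.0 kcal/mol for the barrier in electronic energy at B3LYP-D3/TZVP in the gas phase (above the reactant as the data set optimised it on its own) was 32.7 kcal/mol too low.

How do the two sides compare? The calculation gives a reaction energy of -32.3 kcal/mol in electronic energy at B3LYP-D3/TZVP in the gas phase (between the molecules of the two sides, each as the data set optimised it on its own). For the way back it gives a reverse barrier in electronic energy at B3LYP-D3/TZVP in the gas phase (above the product as the data set optimised it on its own) that comes to 87.0 kcal/mol.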